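What do the drawn structures tell before any energy is asked for? In `CO[C:4]([CH:7]=[CH2:2])=[CH2:3]` a methoxy group sits on C4, an inner carbon of the four-carbon chain that ends in the methylene carbons C2 and C3. In `C/[CH:9]=[CH:6]/[N+](=O)[O-]` the nitro group sits on C6 and a methyl group on C9. The bonds C2-C6 and C3-C9 form, and the product `CO[C:4]1=[CH:7][CH2:2][C@@H:6]([N+](=O)[O-])[C@H:9](C)[CH2:3]1` holds a six-membered ring.

The forecaster reasoned that the methoxy group would push electron density into the chain and that the nitro group would pull it out of the double bond of the other molecule. For so polarised a pair it expected a barrier under that of partners without such groups. The forecaster argued that two pi bonds would be traded for two sigma bonds, so the step should release much energy.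

How high is the saddle point, and against what? One convention has to be fixed: barriers are counted from the separated molecules; unless something else is named they are given in electronic energy, in the gas phase, at ωB97M-V/def2-TZVP//B3LYP-D3(BJ)/def2-SVP. On that footing the calculation gives a barrier in electronic energy above the separated molecules at ωB97M-V/def2-TZVP//B3LYP-D3(BJ)/def2-SVP in the gas phase that comes to 17.1 kcal/mol. The blind forecast of 16.0 kcal/mol for the barrier in electronic energy above the separated molecules at ωB97M-V/def2-TZVP//B3LYP-D3(BJ)/def2-SVP in the gas phase came out 1.1 kcal/mol too low, which counts as a hit. As to the energy of the whole step, the blind forecast of -39.0 kcal/mol for the reaction energy in electronic energy between the separate, relaxed molecules of the two sides at ωB97M-V/def2-TZVP//B3LYP-D3(BJ)/def2-SVP in the gas phase came out 10.6 kcal/mol too high.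

Which kind of energy is meant? Next to ask about are the vibrations: going from electronic energy to electronic energy with zero-point energy at B3LYP-D3(BJ)/def2-SVP in the gas phase raises the barrier, counted from the separated molecules, by 1.8 kcal/mol. With thermal terms, going from electronic energy to enthalpy at B3LYP-D3(BJ)/def2-SVP in the gas phase moves the barrier, counted from the separated molecules, by 1.0 kcal/mol, which counts as about the same. For the free energy, going from electronic energy to free energy (harmonic, 1 atm) at B3LYP-D3(BJ)/def2-SVP in the gas phase raises the barrier, counted from the separated molecules, by 15.4 kcal/mol. What about the softest vibrations? After Grimme, each vibration's entropy lies between that of a harmonic oscillator and that of a free rotor, the closer to the rotor the softer the vibration, while zero-point energy and enthalpy stay harmonic. With that treatment and the other standard state, the same saddle point has a barrier in free energy (low modes after Grimme, 1 M) above the separated molecules at ωB97M-V/def2-TZVP//B3LYP-D3(BJ)/def2-SVP in the gas phase that comes to 31.0 kcal/mol.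

From where is the count taken? The two molecules can meet in a complex, and from there the computed climb is a barrier in electronic energy above the complex of the two partners at ωB97M-V/def2-TZVP//B3LYP-D3(BJ)/def2-SVP in the gas phase that comes to 20.0 kcal/mol. This step's numbers are for its exo transition state.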